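`CCC[C:3]#[N+:1][S-:5].C1CC1[CH:6]=[CH2:7]>>CCC[C:3]1=[N:1][S:5][CH2:7][C@H:6]1C1CC1`

`COC(=O)C[C:3]#[N+:1][S-:5].C1CC1[CH:6]=[CH2:7]>>COC(=O)C[C:3]1=[N:1][S:5][CH2:7][C@@H:6]1C1CC1`

As drawn, from left to right, either reaction is a 1,3-dipolar cycloaddition of a nitrile sulfide to an alkene.

What stays the same in both reactions is the alkene and the reacting core of the nitrile sulfide. The alkene is a vinyl unit with a cyclopropyl group on C6 and a methylene end at C7. The nitrile sulfide is a chain of three atoms: C3 is triple-bonded to N1, which bears a formal positive charge, and N1 is bonded to S5, which bears a formal negative charge. In each reaction two bonds form: C3-C6 joins the carbon end of the nitrile sulfide to the alkene carbon that holds the cyclopropyl group, and S5-C7 joins the sulfur end to the methylene end. The drawing breaks no bond outright. C6-C7, a double bond in the alkene, drops to a single bond; C3-N1, a triple bond in the nitrile sulfide, is a double bond in the product. The one group that differs stands on C3: the propyl member carries a propyl chain there, the (methoxycarbonyl)methyl member a methylene linked to a methyl ester. This group is attached directly to an atom that gains a bond. Each product is a five-membered ring of three carbons, one nitrogen and one sulfur. Around that ring the atoms run C3, N1, S5, C7, C6 and back to C3; the cyclopropyl group stays on C6 and the varied group on C3.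

Two barriers that lie 1.0 kcal/mol or less apart count as too close to call; both media are asked on one set of geometries, optimised in the gas phase; a barrier means, for both members, the height above the separated molecules; the barriers are told in electronic energy, all of them at B3LYP-D3(BJ)/def2-SVP.

The propyl member comes to a barrier of 6.7 kcal/mol in the gas phase, the (methoxycarbonyl)methyl member to one of 4.0 kcal/mol: the two lie 2.7 kcal/mol apart, and the (methoxycarbonyl)methyl member has the lower barrier.

In a conductor-like polarizable continuum model of toluene the barrier is 8.5 kcal/mol for the propyl member and 5.7 kcal/mol for the (methoxycarbonyl)methyl member, a gap of 2.8 kcal/mol with the (methoxycarbonyl)methyl member as the lower.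

With the change of medium the propyl member's barrier moves by +1.8 kcal/mol and the (methoxycarbonyl)methyl member's by +1.7 kcal/mol; the gap between the two, counted as the (methoxycarbonyl)methyl member's barrier less the propyl member's, changes from -2.7 kcal/mol to -2.8 kcal/mol, by 0.1 kcal/mol.

Taking the counted pairs of the class together, 522 pairs of 364 reactions, the same change of medium moves a barrier by 1.5 kcal/mol in the median and a pair's gap by 0.3 kcal/mol, sizes without sign; eight of ten gaps move by 0.6 kcal/mol or less; among the 284 pairs with a called gap in the gas phase the order is the same in the conductor-like model of toluene for 258, the other way round for none and too close to call for 26; the count holds this pair too.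

Where a further pair of the class comes in, the estimate of the gap in the conductor-like model of toluene is the gap in the gas phase, to within 0.6 kcal/mol in eight cases of ten; a barrier by itself moves by 1.5 kcal/mol in the median, at least twice as far as a gap (0.3 kcal/mol); these numbers leave aside how near the continuum model comes to the truth.

The gap of this pair moves by 0.1 kcal/mol, which lies within the 0.6 kcal/mol of eight in ten; the (methoxycarbonyl)methyl member has the lower barrier in the gas phase and in the conductor-like model of toluene alike: the order holds.

How often such an estimate holds was counted on some computed cases of the class; for further cases it may hold less often.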